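Which bonds have to be made and broken in `O=[c:6]1[o:4][n:2][c:9](-[c:7]2ccccc2Cc2ccccc2)[o:8]1>>O=[C:6]=[O:4].c1ccc(Cc2cccc[c:7]2[N:2]=[C:9]=[O:8])cc1`? C7-N2 forms, and C7-C9, N2-O4 and C6-O8 break.

Now read the reactant with me, `O=[c:6]1[o:4][n:2][c:9](-[c:7]2ccccc2Cc2ccccc2)[o:8]1`. It contains a five-membered ring holding two oxygens, one nitrogen and two carbons, and one of those carbons carries a carbonyl oxygen outside the ring. Where do the labels sit? C6 is the carbonyl carbon, and its ring neighbours are O4 and O8. O4 is bonded to N2, N2 is bonded to C9, and C9 is bonded to O8. C9 also carries the aryl group through C7, a carbon of the aryl ring whose neighbouring ring position bears a benzyl group.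

What leaves? C6 and O4 depart with the carbonyl oxygen as `O=[C:6]=[O:4]`, carbon dioxide. O4-C6 rises to a double bond. And what stays behind? You are left with `[O:8]=[C:9]=[N:2][c:7]1ccccc1Cc1ccccc1`, an isocyanate. C9-O8 rises to a double bond there.

Take the atoms one at a time, and you can see the whole change. As drawn, N2 has two neighbours, O4 and C9; in the isocyanate its neighbours are C7 and C9. C9 has three neighbours in the reactant, N2, O8 and C7; in the isocyanate it keeps N2 and O8. C6 keeps O4 and the carbonyl oxygen and parts from O8. The aryl group has therefore moved from C9 to the adjacent N2. The bonds within the aryl ring and the benzyl group stay as they are, and the five-membered ring is gone from both products.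

How high is the barrier of this step?

Each number in a solvent rests on single points at the gas-phase geometries, in electronic energy at B3LYP-D3(BJ)/def2-SVP, and is set against the gas phase; the barrier is counted from the minimum at the reactant end of the path; up to 0.5 kcal/mol counts as about the same. The calculation finds a barrier of 38.0 kcal/mol in the gas phase. The conductor-like model lowers the barrier by 1.4 kcal/mol in acetonitrile and lowers it by 0.7 kcal/mol in toluene. SMD lowers the barrier by 1.5 kcal/mol in acetonitrile and lowers it by 0.3 kcal/mol in toluene: the second counts as about the same as in the gas phase. Which of the two continuum models is used, the conductor-like one or SMD, moves the barrier by no more than 0.5 kcal/mol for either solvent. Charges are IAO charges. The labelled atoms are the ring atoms C6, O4, N2, C9 and O8 of the reactant as drawn, along with C7 of the aryl ring; at them C7-N2 forms, C7-C9, N2-O4 and C6-O8 break, and C9-O8 and O4-C6 rise to double bonds. Signs aside, the labelled atoms bear 0.35 e more charge at the transition state than at the reactant end of the path. In every 100 steps computed alike whose labelled atoms bear over 0.10 e more charge, signs aside, at the transition state, acetonitrile in the conductor-like model lowers the barrier in 62, raises it in 17 and leaves it about the same in 21: this step belongs to the 62 with the lower barrier; in SMD acetonitrile lowers this step's barrier.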